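Begin with what the forecaster had. It could see the structures, the bonds that change, the level and the medium, and it could see no number from the calculation. You get the same drawing: `c1c(C)c([C@H]2CCC[N:9]2Cc2ccc(Oc3ccc(C(N)=O)c4c3cccc4)cc2)ccc1.C([CH2:4][Br:5])=C>>C=C[CH2:4][N@@+:9]1(Cc2ccc(Oc3ccc(C(N)=O)c4ccccc34)cc2)CCC[C@@H]1c1ccccc1C.[Br-:5]`

The step is a substitution of halide by a tertiary amine.

What can you read off the structures? N9 sits in a five-membered ring and carries three carbons and no hydrogen. One of those carbons is the ring carbon bearing a phenyl ring with a methyl group beside its point of attachment, and another is a benzylic carbon. On the other side, C4 bears Br5 and a vinyl group. N9-C4 forms and C4-Br5 breaks, and in the product N9 carries a positive formal charge beside a bromide ion.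

What did the forecaster make of this? It reasoned that turning two neutral molecules into an ion pair would be costly. It expected the vinyl group to make C4 a better electrophile, and it thought that bromide would be a good leaving group. The forecaster argued that the substituents around N9 would make the approach to C4 harder. It assumed that attractive contacts between the two partners would offset part of the cost. The forecaster expected a barrier below those of small amines with simple alkyl halides. For the geometry, it reasoned that the cost of separating charge would push the transition state toward the ionic side, and that the vinyl group and the substituents around N9 would keep the nitrogen from closing fully. It expected a strongly stretched C4-Br5 bond and a fairly advanced N9-C4 bond.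

Now to the calculation. Behind both energies and geometries stands the neural network potential OrbMol v2. Numbers mean gas-phase electronic energy, measured from the separated molecules, unless said otherwise.

How high is the climb? The calculation arrives at a 19.3 kcal/mol barrier. The blind guess of 14.0 kcal/mol for the barrier proved 5.3 kcal/mol too low. The barrier belongs to one initial conformer.

What angle do the three reacting atoms make at the transition state? The optimised structure has an angle N9-C4-Br5 of 163° at the transition state.

GFN2-xTB yielded charges and Wiberg bond orders. What do the two changing bonds look like in that same picture? Here you read N9-C4 with a bond order of 0.35 at the saddle point and C4-Br5 with a bond order of 0.44.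

Take the bond that breaks. The allyl bromide has C4-Br5 at 1.97 Å at the reactant end, and beside it stands a C4-Br5 distance of 2.56 Å at the saddle point. The forecast of 2.55 Å for C4-Br5 came out 0.01 Å too short.

Now N9-C4. You can set an N9-C4 distance of 1.52 Å at the product end next to an N9-C4 distance of 2.01 Å in the transition state. The forecast of 2.05 Å for N9-C4 lay 0.04 Å too long. The potential mimics ωB97M-V with def2-TZVPD.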